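On seeing `C[CH:9]=[N+:2]=[N-:3].CC[C:4]#[CH:8]>>CC[C:4]1=[CH:8][N:3]=[N:2][C@H:9]1C`, the forecaster thought of a diazo compound among the more reactive dipoles meeting an alkyne with only alkyl groups to activate it. As drawn, from left to right, this step is a 1,3-dipolar cycloaddition of a diazo compound to an alkyne. Partner A is `C[CH:9]=[N+:2]=[N-:3]`, which bears N2, N3 and C9, and partner B is `[CH:8]#[C:4]CC`, which bears C4 and C8.

The drawn structures can be read before any energy enters the discussion. In partner A, N2 stands between C9 and N3, with a formal positive charge on N2 and a formal negative charge on N3, and C9 bears a methyl group and a hydrogen. In partner B, C4 bears the ethyl group and C8 bears a hydrogen. Two bonds form, C9-C4 and N3-C8, and the product is a ring of five atoms: C4, C8, N3, N2 and C9. As drawn, that ring keeps a double bond between C4 and C8 and another between N2 and N3, while C9 is joined to N2 by a single bond.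

The forecaster reasoned that the methyl group on C9 would make that carbon more nucleophilic. It expected the ethyl group on C4 to stand mildly in the way at the site of the new carbon-carbon bond. It reasoned that joining C9 to C4 and N3 to C8 would be the less favoured orientation, with a somewhat higher barrier than the alternative orientation would have. The forecaster judged that these influences would fix a single figure for the barrier. The forecaster argued that an unsymmetrical dipole would give two unequal bonds at the transition state. It expected C9-C4 to be the shorter of the two because the carbon end of the dipole would be the more nucleophilic and polarizable. The forecaster reasoned that the step would be strongly exothermic, so the transition state should lie early with both forming bonds still long.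

The discussion now passes to the calculation, and its starting point is the saddle point that connects the two sides. That structure has a single imaginary frequency of 459i cm-1. Along the path the bonds change in one stage. Within the imaginary mode, C9-C4 makes up 61% of the stretching of the two forming bonds in the imaginary mode, and N3-C8 makes up 39% of the stretching of the two forming bonds in the imaginary mode.

How far apart are the reacting atoms at the saddle point? The optimised structure has a C9-C4 distance of 2.27 Å at the transition state. The forecast of 2.25 Å for C9-C4 proved 0.02 Å too short, which counts as a hit. The other forming bond shows an N3-C8 distance of 2.32 Å. The forecast of 2.45 Å for N3-C8 proved 0.13 Å too long, which counts as a hit. The path ends with a C9-C4 distance of 1.50 Å at the product end of the path and an N3-C8 distance of 1.43 Å.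

Distances alone leave open how much bonding has developed, and for that measure bond orders are Wiberg bond orders in the IAO basis and charges are IAO charges, at B3LYP-D3(BJ)/def2-SVP. In the calculation, the bond order of C9-C4 at the transition state, 0.29, and that of N3-C8, 0.26, are about the same. Among the bonds already present in the two partners, the saddle point has a bond order of 1.30 for C9-N2 at the transition state, a bond order of 2.57 for C4-C8 and a bond order of 2.28 for N2-N3. Expressed as progress, C9-C4 stands at 29% of its change in bond order, and N3-C8 stands at 23% of its change in bond order. On average the two forming bonds stand at 26% of their change in bond order. On the position of the saddle point along the path, the blind forecast that the transition state would be early holds: the transition state is early.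

Two further descriptions of the saddle point concern the electrons. For the frontier orbitals of the separate partners, the gap from the HOMO of partner A to the LUMO of partner B at B3LYP-D3(BJ)/def2-SVP, 6.7 eV, is larger than the gap from the HOMO of partner B to the LUMO of partner A at B3LYP-D3(BJ)/def2-SVP, 6.1 eV. Between the partners at the saddle point, partner A has given up 0.10 e of charge at the transition state, and partner B has taken up 0.10 e of charge at the transition state.

The remaining question is one of energy. For all that comes next, here the level is ωB97M-V/def2-TZVP//B3LYP-D3(BJ)/def2-SVP in the gas phase, energies are told in electronic energy with zero-point energy and a barrier is measured from the separated molecules, save where something else is named. Bending each partner into its saddle-point shape has a price, and the electronic distortion energy of partner B at B3LYP-D3(BJ)/def2-SVP in the gas phase, 9.6 kcal/mol, is smaller than that of partner A, 16.3 kcal/mol. The same structure carries an electronic interaction energy of -13.1 kcal/mol between the two distorted partners at the transition state at B3LYP-D3(BJ)/def2-SVP in the gas phase. Over the whole step, the calculation arrives at a reaction energy that comes to -53.0 kcal/mol between the separate, relaxed molecules of the two sides, in electronic energy with zero-point energy at ωB97M-V/def2-TZVP//B3LYP-D3(BJ)/def2-SVP in the gas phase.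

How high, then, is the barrier? Level after level on the same structures (the saddle point and the minima on both sides, from B3LYP-D3(BJ)/def2-SVP), the barrier in electronic energy with zero-point energy above the separated molecules in the gas phase reads 14.0 kcal/mol at B3LYP-D3(BJ)/def2-SVP, 18.7 kcal/mol at B3LYP/6-31G(d), 18.6 kcal/mol at M06-2X/def2-TZVP, 17.3 kcal/mol at ωB97X-D/6-311+G(d,p) and 17.1 kcal/mol at ωB97M-V/def2-TZVP. The blind forecast of 13.5 kcal/mol for the barrier in electronic energy with zero-point energy above the separated molecules at ωB97M-V/def2-TZVP//B3LYP-D3(BJ)/def2-SVP in the gas phase proved 3.6 kcal/mol too low.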